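Let us start with what the drawing itself tells us. The reactant is `C[C:8](=[CH2:9])[O:4][CH2:6]/[CH:5]=[CH:2]/Cl`. On C8 we have a methyl group, the terminal methylene C9, and the oxygen O4. O4 is tied to the methylene C6, C6 to C5, and C5 is double-bonded to C2, which carries the chlorine across from the rest of the chain. The product is `C[C:8]([CH2:9][C@H:2](Cl)[CH:5]=[CH2:6])=[O:4]`: a methyl ketone with a vinyl group, and C2 now bears the chlorine as a stereocentre.

Reading one drawing against the other gives us the bond changes. C9-C2 forms. O4-C6 breaks. C8-O4 rises to a double bond, and so does C6-C5. C9-C8 drops to a single bond, and C5-C2 does the same. The whole event is `C[C:8](=[CH2:9])[O:4][CH2:6]/[CH:5]=[CH:2]/Cl>>C[C:8]([CH2:9][C@H:2](Cl)[CH:5]=[CH2:6])=[O:4]`, and the reacting atoms C9, C8, O4, C6, C5 and C2 close a ring of six atoms at the transition state.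

The fork is one of shape only. Both paths change the same bonds and end at the same product; one goes by the name boat, the other by the name chair.

What would one say from the structures alone? The forecaster reasoned that the two partial double bonds would stagger in the chair. It reasoned that the boat would set them eclipsed and face to face, and that this should cost energy through repulsion of the aligned pi systems. The methyl group on C8 was thought to distinguish the two shapes hardly at all. The chlorine on C2 was expected to find a pseudoequatorial site in the chair, and it was thought to sit less comfortably in the boat. The forecaster argued that nothing in this reactant would push toward the boat. The forecaster expected that the chair would have the lower barrier, and it thought the chlorine might enlarge the gap slightly.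

Now we follow each path to its saddle point, boat first. The optimised boat structure shows lengths of 2.38 Å for C9-C2 and 1.96 Å for O4-C6 at the boat transition state. Turning to the chair, we find lengths of 2.31 Å for C9-C2 and 1.91 Å for O4-C6 at the chair transition state. A word on definitions: bond orders are Wiberg bond orders in the IAO basis and charges are IAO charges, at B3LYP-D3(BJ)/def2-SVP. With that settled, at the boat transition state, C9-C2 is less advanced than O4-C6, and at the chair transition state, C9-C2 is less advanced than O4-C6. On the position along the path, the transition state is central in both paths. As for charge, the two paths are about the same in the charge on C9, the charge on O4, the charge on C6 and the charge on C2, all at the transition state.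

Time for energies, and our convention for them: what follows is electronic energy at ωB97M-V/def2-TZVP on geometries from B3LYP-D3(BJ)/def2-SVP in the gas phase wherever nothing else is named, with each barrier counted from the reactant at its lowest located minimum. On the question of which shape: the blind forecast that the chair path would have the lower barrier holds: the barrier in electronic energy above the reactant at its lowest located minimum at ωB97M-V/def2-TZVP//B3LYP-D3(BJ)/def2-SVP in the gas phase on the chair path, 33.8 kcal/mol, is lower than that on the boat path, 36.9 kcal/mol. In the calculation, the barrier in electronic energy above the reactant at its lowest located minimum at ωB97M-V/def2-TZVP//B3LYP-D3(BJ)/def2-SVP in the gas phase of the boat path lies 3.1 kcal/mol above that of the chair path. The blind forecast of 5.0 kcal/mol for the gap by which the chair path would lie below the other, both barriers taken in electronic energy above the reactant at its lowest located minimum at ωB97M-V/def2-TZVP//B3LYP-D3(BJ)/def2-SVP in the gas phase, came out 1.9 kcal/mol too large, which counts as a hit. Our verdict on the whiteboard reads that the chair path is favoured over the boat path, of the paths computed. On the far side of the saddle point, the reaction energy in electronic energy between the separate, relaxed molecules of the two sides at ωB97M-V/def2-TZVP//B3LYP-D3(BJ)/def2-SVP in the gas phase on the chair path, -20.1 kcal/mol, and that on the boat path, -20.1 kcal/mol, are about the same.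

And the length of the forming bond at the transition state?

In this pair the lower barrier in electronic energy above the reactant at its lowest located minimum at ωB97M-V/def2-TZVP//B3LYP-D3(BJ)/def2-SVP in the gas phase goes with the shorter C9-C2 distance at the transition state.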